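In `CC(C)=[C:3]1[O:4][C:7](=O)[C@H:2]1C(=O)C(F)(F)F>>CC(C)=[C:3]=[O:4].O=C(C(F)(F)F)[CH:2]=[C:7]=O`, C2 of the reactant bears a hydrogen and a trifluoroacetyl group, C3 is joined by an exocyclic double bond to a carbon bearing two methyl groups, and C7 carries an exocyclic carbonyl oxygen. The step drawn here, read from left to right, is a [2+2] cycloreversion of a 4-alkylidene beta-lactone to two ketenes. The reactant `CC(C)=[C:3]1[O:4][C:7](=O)[C@H:2]1C(=O)C(F)(F)F` has a four-membered ring of C2, C3, O4 and C7, with O4 as the ring oxygen and C7 as the lactone carbonyl carbon. C2 is its one stereocentre, and the product side has none. One product, `CC(C)=[C:3]=[O:4]`, is a ketene with C3 as its central carbon and O4 as its oxygen, and its terminal carbon bears the two methyl groups. The other product, `O=[C:7]=[CH:2]C(=O)C(F)(F)F`, is a ketene with C7 as its central carbon and C2 as its terminal carbon, which bears the hydrogen and the trifluoroacetyl group. Two ring bonds break: C2-C3 and C7-O4. C2-C7 rises to a double bond, and O4-C3 rises to a double bond. C3 has three neighbours in the reactant and two in its ketene; C2 has four in the reactant and three in its ketene. The comparison is of electronic energies in the gas phase; one set of geometries, optimised at B3LYP-D3(BJ)/def2-SVP, serves both levels; reaction energies are differences between the separate, relaxed molecules of the two sides. At B3LYP/def2-SVP this step's reaction energy is 17.2 kcal/mol; at B3LYP-D3(BJ)/def2-SVP it is 23.3 kcal/mol; that is a shift of +6.1 kcal/mol. For this class (54 counted steps), the shift has a median of +3.9 kcal/mol, eight of ten from +3.2 kcal/mol to +5.5 kcal/mol; this step, one of those counted, lies over that span. For a further step in this class, the reaction energy at B3LYP-D3(BJ)/def2-SVP is estimated as the one at B3LYP/def2-SVP plus 3.9 kcal/mol, allowing 1.6 kcal/mol, that span's farthest reach from its median; such a margin covers the move from one level to the other and says nothing of the error left at the second. On this step: 17.2 kcal/mol plus 3.9 kcal/mol gives 21.1 kcal/mol, where B3LYP-D3(BJ)/def2-SVP gives 23.3 kcal/mol, a gap of 2.2 kcal/mol, outside the margin.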